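We begin with `[Pd+:5]([c:4]1nc(nc(NC2CCCC2)c1C(F)(F)F)SC)(<-[OH:2][B-:3]([c:1]1cccs1)(O)O)<-[P:6](C(C)(C)C)(c1c(-c2ccccc2)cccc1)C(C)(C)C>>[Pd:5](<-[P:6](C(C)(C)C)(C(C)(C)C)c1c(-c2ccccc2)cccc1)([c:4]1c(c(nc(SC)n1)NC1CCCC1)C(F)(F)F)(<-[OH:2][B:3](O)O)[c:1]1cccs1`: the bond Pd5-C1 is completed, and C1-B3 is lost. The change drawn is a transmetalation from a bound boronate. On the board, Pd5 holds P6, the pyrimidine carbon C4 and the boronate oxygen O2, while B3 holds C1 of the thienyl ring, O2 and its hydroxy groups. The origin of the energies and geometries is OrbMol v2 (a neural network potential). P6 belongs to biphenylyl di-tert-butylphosphine. C1 already touches Pd5 at the start, though the drawing shows no bond between the two.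

The forecaster, working from the drawing alone, took Pd5 for a cationic, three-coordinate centre whose open site, opposite P6, already held the leaning thienyl carbon, and reasoned that the four-membered ring through Pd5, O2, B3 and C1 left no ligand to lose. It judged the anionic boronate a strong carbon donor, the thienyl ring able to carry positive charge during attack at C1, and the palladium electrophilic from its charge and the electron-withdrawing pyrimidine, and it concluded that the barrier was low. It charged the cost mainly to strain in the four-membered ring and to placing C1 opposite the strongly donating phosphorus. At the transition state it placed C1 already near its final distance from Pd5, with C1-B3 stretched and boron starting to planarise. It saw the step cancel the charge separation between palladium and boron, giving a neutral palladium diorganyl with a strong new carbon bond and a planar boric acid held through O2, which favoured a release of energy. It tempered that with boric acid being a weak donor and with the aryl groups staying cis, C1 opposite phosphorus, and it settled on a moderate release.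

Now we turn to the calculation and start with the geometry. Around Pd5, C1 faces P6 and O2 faces C4 at the saddle point. At the transition state Pd5-C1 measures 2.18 Å; it is 2.31 Å in the form it leaves and 2.02 Å in the form it reaches. On the forming bond at the saddle point the forecaster gave 2.20 Å, which is 0.02 Å too long. C1-B3 is 1.67 Å in the form it leaves and 1.88 Å in the transition structure. The guess for the breaking bond at the transition state, 1.90 Å, ended up 0.02 Å too long. Next we look at the atoms around the ring. The angle Pd5-C1-B3 runs from 85° in the form it leaves to 82° at the saddle point. The sum of the three oxygen-boron-oxygen angles at B3 reads 337° at the saddle, against 331° in the form it leaves and 360° in the form it reaches. In the form it leaves B3-O2 is 1.53 Å, at the saddle point 1.49 Å, in the form it reaches 1.40 Å. Pd5-O2 is 2.11 Å in the form it leaves and 2.12 Å in the transition structure. Pd5-C4 is 1.99 Å at all three points.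

We move on to the energies. Numbers mean gas-phase electronic energy, counted from the first minimum, except where stated. We find a barrier of 3.7 kcal/mol in electronic energy. The path was followed from a single initial conformer. We also write down a free energy barrier of 3.3 kcal/mol at 298 K (Grimme's treatment of low modes). The forecast of 9.0 kcal/mol for the barrier in electronic energy lay 5.3 kcal/mol too high. Beside these we put a return barrier of 15.7 kcal/mol in electronic energy. Counted from the start, the final form is 12.0 kcal/mol lower in electronic energy. The guess for the end minus the start in electronic energy, -15.0 kcal/mol, lay 3.0 kcal/mol too low. In free energy at 298 K the end lies at -13.6 kcal/mol against the start. The potential approximates ωB97M-V with def2-TZVPD. We stop the board at this end form. Only this step of the cycle was calculated.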